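I start with the two molecules, `COCc1cccc[n:4]1` and `COC(=O)[CH2:7][Br:9]`. The ring molecule has six ring atoms, one of them a nitrogen. N4 is that nitrogen, and the ring carbon beside it carries a methoxymethyl group. C7 is a methylene carbon with Br9 on one side and the ester group on the other. The step as drawn is `COCc1cccc[n:4]1.COC(=O)[CH2:7][Br:9]>>COCc1cccc[n+:4]1[CH2:7]C(=O)OC.[Br-:9]`. N4-C7 forms. C7-Br9 breaks. N4 ends with a formal positive charge, and Br9 ends as a free anion. The step drawn here, read from left to right, is a Menshutkin-type alkylation of an azine at nitrogen by an alkyl halide.

Now the questions. How high is the barrier of this step? Which kind of energy am I quoting? What happens to the number when I change the method on the same structures? What does the medium do?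

I fix the convention before I write any energy: barriers are counted from the separated molecules; unless something else is named they are given in electronic energy, in a conductor-like polarizable continuum model of acetonitrile, at ωB97M-V/def2-TZVP//B3LYP-D3(BJ)/ma-def2-SVP (with p functions on hydrogen); the geometries were optimised in that medium too. My starting point is a 13.8 kcal/mol barrier in electronic energy above the separated molecules at ωB97M-V/def2-TZVP//B3LYP-D3(BJ)/ma-def2-SVP (with p functions on hydrogen) in a conductor-like polarizable continuum model of acetonitrile. Zero-point energy comes in next, and I write down a 14.4 kcal/mol barrier in electronic energy with zero-point energy above the separated molecules at ωB97M-V/def2-TZVP//B3LYP-D3(BJ)/ma-def2-SVP (with p functions on hydrogen) in a conductor-like polarizable continuum model of acetonitrile. I move on to enthalpy and find a 14.6 kcal/mol barrier in enthalpy above the separated molecules at ωB97M-V/def2-TZVP//B3LYP-D3(BJ)/ma-def2-SVP (with p functions on hydrogen) in a conductor-like polarizable continuum model of acetonitrile. Now free energy, with plain harmonic vibrations: I get a 27.0 kcal/mol barrier in free energy (harmonic, 1 atm) above the separated molecules at ωB97M-V/def2-TZVP//B3LYP-D3(BJ)/ma-def2-SVP (with p functions on hydrogen) in a conductor-like polarizable continuum model of acetonitrile. I check the same step on the geometry's own method. There, going from electronic energy to free energy (harmonic, 1 atm) at B3LYP-D3(BJ)/ma-def2-SVP (with p functions on hydrogen) in a conductor-like polarizable continuum model of acetonitrile raises the barrier, counted from the separated molecules, by 13.2 kcal/mol.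

Next I change how the soft vibrations are treated. The treatment of low modes after Grimme gives each vibration an entropy between that of a harmonic oscillator and that of a free rotor, closer to the rotor the softer the vibration, while zero-point energy and enthalpy stay harmonic. With that treatment I reach a 27.9 kcal/mol barrier in free energy (low modes after Grimme, 1 atm) above the separated molecules at ωB97M-V/def2-TZVP//B3LYP-D3(BJ)/ma-def2-SVP (with p functions on hydrogen) in a conductor-like polarizable continuum model of acetonitrile.

The standard state is the last switch in this series. Back on harmonic vibrations, I note a 25.1 kcal/mol barrier in free energy (harmonic, 1 M) above the separated molecules at ωB97M-V/def2-TZVP//B3LYP-D3(BJ)/ma-def2-SVP (with p functions on hydrogen) in a conductor-like polarizable continuum model of acetonitrile. With the soft vibrations treated as above, I note a 26.1 kcal/mol barrier in free energy (low modes after Grimme, 1 M) above the separated molecules at ωB97M-V/def2-TZVP//B3LYP-D3(BJ)/ma-def2-SVP (with p functions on hydrogen) in a conductor-like polarizable continuum model of acetonitrile.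

That settles the kinds of energy. Now I hold the structures still and change the method. Keeping the structures of the saddle point and of the minima on both sides as B3LYP-D3(BJ)/ma-def2-SVP (with p functions on hydrogen) gave them, the barrier in electronic energy above the separated molecules in a conductor-like polarizable continuum model of acetonitrile is 6.9 kcal/mol at B3LYP-D3(BJ)/ma-def2-SVP (with p functions on hydrogen), 8.1 kcal/mol at B3LYP-D3(BJ)/def2-TZVP, 14.4 kcal/mol at ωB97X-D/def2-TZVP and 13.8 kcal/mol at ωB97M-V/def2-TZVP.

The medium is next, and I take three continuum models in turn. Going from the gas phase to a conductor-like polarizable continuum model of dichloromethane at B3LYP-D3(BJ)/ma-def2-SVP (with p functions on hydrogen), both on the geometries optimised in a conductor-like polarizable continuum model of acetonitrile, in electronic energy, lowers the barrier, counted from the separated molecules, by 4.3 kcal/mol. Then, going from the gas phase to a conductor-like polarizable continuum model of acetonitrile at B3LYP-D3(BJ)/ma-def2-SVP (with p functions on hydrogen), both on the geometries optimised in a conductor-like polarizable continuum model of acetonitrile, in electronic energy, lowers the barrier, counted from the separated molecules, by 4.9 kcal/mol. And going from the gas phase to a conductor-like polarizable continuum model of water at B3LYP-D3(BJ)/ma-def2-SVP (with p functions on hydrogen), both on the geometries optimised in a conductor-like polarizable continuum model of acetonitrile, in electronic energy, lowers the barrier, counted from the separated molecules, by 5.0 kcal/mol.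

Where does the step lead? It shows a reaction energy in electronic energy between the minima at the two ends of the path at B3LYP-D3(BJ)/ma-def2-SVP (with p functions on hydrogen) in a conductor-like polarizable continuum model of acetonitrile that comes to -22.2 kcal/mol. It also shows a reaction energy in electronic energy between the minima at the two ends of the path at ωB97M-V/def2-TZVP//B3LYP-D3(BJ)/ma-def2-SVP (with p functions on hydrogen) in a conductor-like polarizable continuum model of acetonitrile that comes to -17.4 kcal/mol.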